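`O=c1o[cH:2][cH:4][cH:7][cH:8]1.CC/[CH:6]=[CH:5]/[N+](=O)[O-]>>CC[C@H:6]1[C@@H:8]2C(=O)O[C@@H:2]([CH:4]=[CH:7]2)[C@@H:5]1[N+](=O)[O-]`

`O=c1o[cH:2][cH:4][cH:7][cH:8]1.CO/[CH:6]=[CH:5]/[N+](=O)[O-]>>CO[C@H:6]1[C@@H:8]2C(=O)O[C@@H:2]([CH:4]=[CH:7]2)[C@@H:5]1[N+](=O)[O-]`

Read from left to right, both reactions drawn here are of one class: each is a Diels-Alder reaction of a 2-pyrone with an alkene.

One change separates the two drawings: the ethyl member has an ethyl group on C6 of the alkene, and the methoxy member has a methoxy group on that atom, attached through its oxygen. Note for later: the varied group stands directly on a reacting atom, C6, which gains a new bond in both reactions. The rest of the alkene is shared, with C5 carrying the nitro group. So is the diene, the pyrone: a six-membered ring with a ring oxygen and a carbonyl carbon side by side. C2 is bonded to the ring oxygen, C8 to the carbonyl carbon, and C4 and C7 lie between C2 and C8.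

For both members, two bonds form: C8-C6 and C2-C5. C6-C5 drops to a single bond, as do C4-C2 and C8-C7, while C7-C4 rises to a double bond. No bond is lost outright. Each product is a bridged bicyclic lactone. Its six-membered carbocycle runs C6, C8, C7, C4, C2, C5, and the ring oxygen and carbonyl carbon form a two-atom bridge from C2 to C8.

The energies in both media rest on the geometries optimised in the gas phase; electronic energy and the level B3LYP-D3(BJ)/def2-SVP apply to every barrier here; a gap is called only where it is larger than 1.0 kcal/mol; the two barriers have the same kind of zero: the separated molecules.

In the gas phase the calculation gives 16.5 kcal/mol for the ethyl member and 19.0 kcal/mol for the methoxy member: the ethyl member has the lower barrier, by 2.5 kcal/mol.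

In a conductor-like polarizable continuum model of toluene the barrier is 16.4 kcal/mol for the ethyl member and 19.1 kcal/mol for the methoxy member; the gap is 2.7 kcal/mol, and the lower barrier is the ethyl member's.

The barriers move by -0.1 kcal/mol for the ethyl member and by +0.1 kcal/mol for the methoxy member between the gas phase and the conductor-like model of toluene; with its sign, as the methoxy member's barrier less the ethyl member's, the gap reads +2.5 kcal/mol and then +2.7 kcal/mol: a move of 0.2 kcal/mol.

For the 183 pairs counted in this class, which 132 reactions make up, the same change of medium moves a barrier by 0.3 kcal/mol in the median and a pair's gap by 0.3 kcal/mol, sizes without sign; eight of ten gaps move by 0.6 kcal/mol or less; among the 132 pairs with a called gap in the gas phase the order is the same in the conductor-like model of toluene for 124, the other way round for none and too close to call for 8; the count takes in this pair too.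

Should a further pair of this class come up, take the gap in the gas phase as the estimate of the gap in the conductor-like model of toluene, usually to within 0.6 kcal/mol; a barrier by itself moves by 0.3 kcal/mol in the median, no further than a gap (0.3 kcal/mol); these numbers leave aside how near the continuum model comes to the truth.

This pair's own move of the gap, 0.2 kcal/mol, lies within the 0.6 kcal/mol that covers eight cases of ten; and the order stands: the lower barrier is the ethyl member's in the gas phase and in the conductor-like model of toluene.

How often such an estimate holds was counted on some computed cases of the class; for further cases it may hold less often.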